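The reaction as drawn is `CC(C)(c1cccc(C#N)c1)[CH:8]=[O+:3][BH3-:7]>>CC(C)(c1cccc(C#N)c1)[CH2:8][O:3][BH2:7]`. H7-C8 forms. B7-H7 breaks. As drawn, from left to right, this step is a hydride shift from boron to carbon in the Lewis adduct of a borane and a carbonyl compound.

What is the reactant, `CC(C)(c1cccc(C#N)c1)[CH:8]=[O+:3][BH3-:7]`? It is an aldehyde joined through its oxygen, O3, to a boron atom, B7. O3 has a double bond to C8 and a single bond to B7. As drawn, O3 carries a formal positive charge and B7 a formal negative charge. B7 bears three hydrogens, and H7 is one of them. C8 bears one hydrogen of its own.

What else stands at the reacting carbon? C8 is bonded to a quaternary carbon that carries two methyl groups and a benzene ring. That ring has a cyano group in the meta position to the quaternary carbon. None of these groups has a bond among those that change.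

How are the two ends of the shift connected? C8 and B7 are both bonded to O3, and no bond joins them to each other. H7 therefore passes between two neighbours of O3 within one molecule, and the drawn reaction has no second molecule.

What happens to the bonds at O3? In the same step, C8-O3 drops to a single bond. B7-O3 is drawn as a single bond on both sides.

What is new in the product, `CC(C)(c1cccc(C#N)c1)[CH2:8][O:3][BH2:7]`? C8 now bears a second hydrogen, the former H7, and B7 keeps two hydrogens and O3. Neither O3 nor B7 has a formal charge.

Both barriers are electronic energies in the gas phase, counted from the reactant at its lowest located minimum, on geometries from B3LYP-D3(BJ)/def2-SVP. +0.1 kcal/mol: by so much this step's barrier moves from M06-2X/def2-TZVP, 13.2 kcal/mol, to ωB97M-V/def2-TZVP, 13.3 kcal/mol. Over 30 steps of the class, computed alike, that change has a median of +0.1 kcal/mol; its middle eight tenths run from -0.2 kcal/mol to +0.5 kcal/mol: this step lies inside that span. A small median move, +0.1 kcal/mol: on a next step of this class computed alike allow for 0.4 kcal/mol around the barrier at M06-2X/def2-TZVP with the median added: so near the sum came to the barrier at ωB97M-V/def2-TZVP in eight of ten or more of these steps. For this step the sum is 13.3 kcal/mol and the barrier at ωB97M-V/def2-TZVP 13.3 kcal/mol: 0.0 kcal/mol apart, within the allowance.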